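The forecaster pictured, on seeing `C[Si:3](C)(C)[CH2:4][C:2](=[O:6])C1CC1` beside `[CH2:4]=[C:2]([O:6][Si:3](C)(C)C)C1CC1`, a silyl group that would hop from carbon to oxygen inside one molecule. The drawn structures set the frame. Si3 carries three methyl groups and is bonded to the methylene carbon C4. C4 is bonded to the carbonyl carbon C2, which bears O6 and a cyclopropyl ring. In the product Si3 sits on O6, and C4 has become a terminal methylene. Si3-O6 forms, Si3-C4 breaks, C4-C2 rises to a double bond, and C2-O6 drops to a single bond.

How would silicon pass from one atom to the other? The forecaster pictured a cyclic transition state in which silicon would carry five neighbours, the leaving carbon and the incoming oxygen among them. It reasoned that silicon would tolerate the extra neighbour and that this would offset part of the cost of the tight cyclic arrangement.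

What would then stand in the way? The forecaster argued that the oxygen would have to come round toward silicon and that the carbonyl pi bond would have to weaken while the new bond to oxygen was still incomplete. It thought that the cyclopropyl group would help only slightly. From this it expected a barrier of the size it judged usual for a thermal migration with no catalyst.

On the geometry, the forecaster expected the bond from silicon to carbon to be clearly stretched at the saddle point and the bond from silicon to oxygen to be largely made. It reasoned that both bonds would have changed to like degrees, so the transition state should be central.

Now to the computed saddle point, beginning with the new bond. The optimised structure has Si3-O6 measuring 1.97 Å at the transition state, against Si3-O6 measuring 1.70 Å at the product end of the path. For this distance, the blind forecast of 1.95 Å for Si3-O6 at the transition state is 0.02 Å shorter than the calculated value and counts as a hit.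

What of the bond that silicon gives up? It starts as Si3-C4 measuring 1.92 Å at the reactant end of the path, and the calculation finds Si3-C4 measuring 2.30 Å at the transition state. The forecast of 2.25 Å for Si3-C4 is 0.05 Å shorter than the calculated value and counts as a hit.

How far has each bond come when counted by bond order? A word on the terms is needed here: by bond order is meant the Wiberg bond order in the IAO basis, by charge the IAO charge, at B3LYP-D3(BJ)/def2-SVP. The saddle point shows Si3-O6 with a bond order of 0.41 at the transition state and Si3-C4 with a bond order of 0.36. On the scale of each bond's own change, Si3-O6 stands at 53% of its change in bond order, and Si3-C4 stands at 56% of its change in bond order. The two bonds of the carbon-oxygen backbone appear as C4-C2 with a bond order of 1.37 and C2-O6 with a bond order of 1.33. For the pair at silicon, the two forming and breaking bonds have made 55% of their change in bond order on average, and the four changes come with a synchronicity of 0.98 at the transition state. Concerning the place of the saddle point between the two ends: the blind forecast that the transition state would be central holds: this is a central transition state.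

Do the charges shift on the way? Silicon carries 1.12 e on Si3 at the reactant end of the path and 1.20 e on Si3 at the transition state. Oxygen carries -0.45 e on O6 at the reactant end of the path and -0.54 e on O6 at the transition state.

There remains the question of the energies, and with it the convention: barriers are counted from the reactant at its lowest located minimum; unless something else is named they are given in free energy (harmonic, 1 M), in the gas phase, at B3LYP-D3(BJ)/def2-TZVP//B3LYP-D3(BJ)/def2-SVP. Across the whole step the calculation yields a -8.0 kcal/mol reaction energy in free energy (harmonic, 1 M) between the separate, relaxed molecules of the two sides at B3LYP-D3(BJ)/def2-TZVP//B3LYP-D3(BJ)/def2-SVP in the gas phase. The climb to the saddle point comes out as a barrier of 33.0 kcal/mol in free energy (harmonic, 1 M) above the reactant at its lowest located minimum at B3LYP-D3(BJ)/def2-TZVP//B3LYP-D3(BJ)/def2-SVP in the gas phase. As to its height, the blind forecast of 30.0 kcal/mol for the barrier in free energy (harmonic, 1 M) above the reactant at its lowest located minimum at B3LYP-D3(BJ)/def2-TZVP//B3LYP-D3(BJ)/def2-SVP in the gas phase lies 3.0 kcal/mol under the calculated value.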